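This case begins at the reactant end of the path, where the two partners `[CH2:6]=[N+:8]=[N-:3]` and `C[C:1]#[C:9]C(F)F` have every bond as drawn on the left of the scheme: `[CH2:6]=[N+:8]=[N-:3].C[C:1]#[C:9]C(F)F>>C[C:1]1=[C:9](C(F)F)[CH2:6][N:8]=[N:3]1`.

As drawn, from left to right, this step is a 1,3-dipolar cycloaddition of a diazo compound to an alkyne.

In the diazo partner, C6 carries two hydrogens and is drawn double-bonded to N8, the atom with the positive formal charge. N8 is drawn double-bonded in turn to the terminal N3, the atom with the negative formal charge. In the alkyne, C1 and C9 are joined by a triple bond; C1 carries a methyl group and C9 a difluoromethyl group. On the right of the scheme, the atoms C1, C9, C6, N8 and N3 make up a ring of five. The drawing joins the carbon of the diazo partner, C6, to the carbon with the difluoromethyl group, C9, and it joins the terminal nitrogen, N3, to the carbon with the methyl group, C1.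

For what comes below, the bond orders are of Wiberg's kind, in the IAO basis. Two bonds form: C6-C9 and N3-C1. C6-N8 drops to a single bond. C9-C1, drawn triple in the alkyne, is drawn double in the ring, and N8-N3 is drawn double on both sides of the scheme.

The atoms to watch are the pairs that the new bonds join, C6 with C9 and N3 with C1. What follows is electronic energy at B3LYP-D3(BJ)/def2-SVP in the gas phase, with each barrier counted from the complex of the two partners, wherever nothing else is named. What distances separate C6 from C9 and N3 from C1 near the start of the stretch in which the bonds change, and what energy goes with them? 2% into the stretch of the path in which the bonds change, the electronic energy at B3LYP-D3(BJ)/def2-SVP in the gas phase stands at 8.1 kcal/mol above the complex of the two partners; C6-C9 is 2.62 Å long (bond order 0.06), N3-C1 is 2.69 Å long (0.05).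

Where does the transition state lie? The transition state comes at 31% of the stretch of the path in which the bonds change. The saddle point carries a barrier of 15.4 kcal/mol at B3LYP-D3(BJ)/def2-SVP in the gas phase, in electronic energy, above the complex of the two partners. Beside it stands a barrier of 16.6 kcal/mol at ωB97M-V/def2-TZVP//B3LYP-D3(BJ)/def2-SVP in the gas phase, in electronic energy, above the complex of the two partners.

How far have the two forming bonds come at this saddle point? At the transition state the two forming bonds stand, on average, at 26% of their change in bond order; under 40% counts as early and over 60% as late, so it is early; the per cent of the stretch measures something else, the place on the way. Along the path the bonds change in one stage.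

What do C6-C9 and N3-C1 look like on the far side of the transition state? 48% into the stretch of the path in which the bonds change, the electronic energy at B3LYP-D3(BJ)/def2-SVP in the gas phase stands at 9.9 kcal/mol above the complex of the two partners; C6-C9 is 1.98 Å long (bond order 0.58), N3-C1 is 2.22 Å long (0.44). The path goes on beyond the point at 48% of that stretch: the energy there is still 60.3 kcal/mol above the minimum at the product end of the path. For the step as drawn, the calculation gives a -50.4 kcal/mol reaction energy at B3LYP-D3(BJ)/def2-SVP in the gas phase, in electronic energy, between the minima at the two ends of the path.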